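`C[C:2](=O)[N:7](C)[CH2:8]CO`

The ring of atoms in which the bonds change holds four atoms at the saddle point of this step, C2, H8, C8 and N7, in the reaction `C[C:2](=O)[N:7](C)[CH2:8]CO>>C/[N:7]=[CH:8]\CO.C[CH:2]=O`. What changes in this step is this: a carbon-hydrogen bond forms, a carbon-hydrogen bond breaks, a carbon-nitrogen bond breaks and a carbon-nitrogen single bond becomes a double bond; the class of this step holds steps that start from one molecule, taken from two public data sets and computed anew, that share one pattern of such changes with it. Membership goes by the changing bonds and by which of them share an atom, not by what else the molecule bears; the largest member has 10 non-hydrogen atoms.

The reactant `C[C:2](=O)[N:7](C)[CH2:8]CO` is a tertiary amide with a hydroxyethyl group on its nitrogen. The carbonyl carbon C2 bears a methyl group and the carbonyl oxygen, and is joined to the nitrogen N7. Beside C2, N7 bears a methyl group and the methylene carbon C8. C8 bears two hydrogens, H8 and one that carries no label, and a hydroxymethyl group. The C8-H8 bond breaks and the C2-H8 bond forms. The N7-C2 bond, the amide bond of the reactant, breaks in the same step, and the C8-N7 bond rises to a double bond. One molecule gives two products. One of them is the imine `C/[N:7]=[CH:8]\CO`, in which N7 bears C8 and its methyl group, and C8 bears one hydrogen and the hydroxymethyl group. The other is acetaldehyde `C[CH:2]=O`, in which C2 bears the former H8 beside its methyl group and the oxygen.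

In this class one molecule passes through the saddle point; level, geometries and harmonic frequencies: B3LYP-D3(BJ)/def2-SVP; an ideal gas, 298.15 K, 1 atm; barriers count from the minimum at the reactant end of the path. A free energy of activation holds more than the electronic barrier: the changes in zero-point energy and thermal enthalpy, and the entropy change times minus the temperature. This step's barrier is 85.1 kcal/mol in electronic energy and 82.9 kcal/mol in free energy: a correction of -2.2 kcal/mol. 83 steps of the class are counted: their median correction is -3.5 kcal/mol, and four of five run from -5.1 kcal/mol to -2.4 kcal/mol; this step's correction lies over that range. An estimate for a further step of the class: its electronic barrier with 3.5 kcal/mol taken off, give or take 1.6 kcal/mol; at least four counted steps in five bear that out. What the median correction gives here, 81.6 kcal/mol, misses the computed 82.9 kcal/mol by 1.3 kcal/mol: inside the margin; the margin is the longer of that range's two sides from the median, so a step beyond the end nearer the median can still lie inside it.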